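`C=C[N:4]=[N+:7]=[N-:5].COC(=O)CC[C:3]#[CH:1]`

Take N4-C3 and N5-C1, the two bonds you have to make, and look for them in this reaction: `C=C[N:4]=[N+:7]=[N-:5].COC(=O)CC[C:3]#[CH:1]>>C=C[n:4]1[n:7][n:5][cH:1][c:3]1CCC(=O)OC`. The step drawn here, read from left to right, is a 1,3-dipolar cycloaddition of an azide to an alkyne. What are you starting from? On the left stands an azide, the chain N4, N7, N5, with a formal plus charge on the central atom N7 and a formal minus charge on the end atom N5. N4 carries a vinyl group, and N5 carries no substituent. Its partner is a terminal alkyne that is also a methyl ester: C1 is the end carbon and bears a hydrogen, while C3 bears a chain of two methylene groups that runs into the ester group. And on the right? You see one molecule, a triazole, whose five-membered ring is made up of N4, N7, N5, C1 and C3 and holds no formal charges. The new bond N4-C3 places the vinyl group and the chain on adjacent ring atoms. What has to be broken? No bond breaks in the drawing. C3-C1 is the triple bond of the alkyne on the left and a ring bond on the right.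

One set of geometries, optimised at B3LYP-D3(BJ)/def2-SVP, serves both levels; by reaction energy is meant the difference between the separate, relaxed molecules of the two sides; the energies are electronic, in the gas phase. For this step the calculation gives a reaction energy of -72.8 kcal/mol at B3LYP-D3(BJ)/def2-SVP and of -64.5 kcal/mol at B3LYP-D3(BJ)/def2-TZVP; the shift is +8.3 kcal/mol. In this class, with 427 steps counted, the median shift is +8.2 kcal/mol and eight of ten fall between +7.1 kcal/mol and +9.3 kcal/mol; this step is among those counted and lies inside that span. On a further step of the class, add 8.2 kcal/mol to its reaction energy at B3LYP-D3(BJ)/def2-SVP to estimate the one at B3LYP-D3(BJ)/def2-TZVP, with a margin of 1.1 kcal/mol, that span's farthest reach from its median; it is the shift's spread that the margin measures: how near either level comes to the true value is another matter. On this step: -72.8 kcal/mol plus 8.2 kcal/mol gives -64.6 kcal/mol, where B3LYP-D3(BJ)/def2-TZVP gives -64.5 kcal/mol, a gap of 0.1 kcal/mol, inside the margin.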